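In `CCC[C:1]1=[CH:5][C@@H:8](C)[O:4][C:7](=O)[CH2:2]1>>CCC[C:1](/[CH:5]=[CH:8]\C)=[CH2:2].O=[C:7]=[O:4]`, a propyl group sits on C1, a methyl group and one hydrogen sit on C8, and C7, next to O4, carries a carbonyl oxygen.

As drawn, from left to right, this step is a retro-hetero-Diels-Alder loss of carbon dioxide from a 3,6-dihydro-2-pyranone to a diene.

What is each molecule? The reactant `CCCC1=C[C@@H](C)OC(=O)C1` is a six-membered ring with one ring oxygen, one ring double bond and a ring carbonyl group. The other side holds two molecules: the diene `C=C(/C=C\C)CCC` and carbon dioxide, `O=C=O`.

How is the ring joined? From the double bond C1-C5 it runs on through C8, O4, C7 and C2, back to C1.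

Which bonds are gone? Two ring bonds break: C2-C7 and C8-O4. C1-C5 drops to a single bond.

Which bonds are new on the product side? C2-C1 rises to a double bond, and C5-C8 rises to a double bond. In carbon dioxide, O4-C7 rises to a double bond, and C7 holds O4 and its carbonyl oxygen.

What do the substituted atoms look like in the diene? C8 is a stereocentre in the reactant as drawn; in the diene it is a doubly bonded carbon bearing the methyl group, and C1 and that methyl group stand cis across C5-C8. C2 is a methylene end.

All energies are electronic energies in the gas phase; each reaction energy is taken between the separate, relaxed molecules of the two sides; only the level of the energy changes: the geometries are those of B3LYP-D3(BJ)/def2-SVP.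

From B3LYP/def2-SVP to B3LYP-D3(BJ)/def2-SVP this step's reaction energy goes from 4.1 kcal/mol to 8.5 kcal/mol; the shift is +4.4 kcal/mol.

In this class, with 492 steps counted, the median shift is +4.3 kcal/mol and eight of ten fall between +3.6 kcal/mol and +5.9 kcal/mol; this step, one of those counted, lies inside that span.

On a further step of the class, add 4.3 kcal/mol to the value at B3LYP/def2-SVP, and the result estimates its reaction energy at B3LYP-D3(BJ)/def2-SVP, allowing 1.6 kcal/mol, as far as that span reaches from the median; such a margin covers the move from one level to the other and says nothing of the error left at the second.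

For this step the rule yields 4.1 kcal/mol plus 4.3 kcal/mol, that is 8.4 kcal/mol; the value computed at B3LYP-D3(BJ)/def2-SVP is 8.5 kcal/mol; 0.1 kcal/mol apart, inside the margin.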